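`COc1cccc(-c2cc[n:8][c:2]([N:7]=[N+:9]=[N-:6])c2)c1`

As a bench chemist, I start with what sits where. The azide group is on C2, and C2 is bonded to the ring nitrogen N8 of a pyridine. Along the azide chain, N7 is attached to C2, N9 is in the middle and N6 is at the end. Two ring carbons away from C2, the pyridine carries a phenyl ring with a methoxy group in the meta position. As drawn, the step is `COc1cccc(-c2cc[n:8][c:2]([N:7]=[N+:9]=[N-:6])c2)c1>>COc1cccc(-c2cc[n:8]3[c:2](c2)[n:7][n:9][n:6]3)c1`.

As drawn, from left to right, this step is an azide-tetrazole ring closure.

N6 has to reach N8, and N8-N6 is the new bond. The atoms N8, C2, N7, N9 and N6 then make up a five-membered ring fused to the pyridine. How high is the barrier to that closure? How much does the number depend on the level of theory? And which side of the step lies lower?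

The saddle point and the minima on both sides were optimised at B3LYP-D3(BJ)/def2-SVP, and every other level here is a single point on those geometries. What follows is electronic energy at B3LYP-D3(BJ)/def2-SVP in the gas phase wherever nothing else is named, with each barrier counted from the reactant at its lowest located minimum. For this closure, the calculation finds a barrier in electronic energy above the reactant at its lowest located minimum at B3LYP-D3(BJ)/def2-SVP in the gas phase that comes to 20.6 kcal/mol.

Take the basis set next: the functional of the optimisation with a new basis set gives a barrier in electronic energy above the reactant at its lowest located minimum at B3LYP-D3(BJ)/def2-TZVP//B3LYP-D3(BJ)/def2-SVP in the gas phase that comes to 20.5 kcal/mol. Keep that basis set and use another functional, and the saddle point has a barrier in electronic energy above the reactant at its lowest located minimum at ωB97X-D/def2-TZVP//B3LYP-D3(BJ)/def2-SVP in the gas phase that comes to 21.9 kcal/mol. One further functional on that basis set yields a barrier in electronic energy above the reactant at its lowest located minimum at ωB97M-V/def2-TZVP//B3LYP-D3(BJ)/def2-SVP in the gas phase that comes to 20.2 kcal/mol. The remaining level uses both its own functional and its own basis set, and there the closure has a barrier in electronic energy above the reactant at its lowest located minimum at M06-2X/6-311+G(d,p)//B3LYP-D3(BJ)/def2-SVP in the gas phase that comes to 22.5 kcal/mol.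

Now the two ends of the step, the azide and the fused ring. At the level of the geometry, the calculation has a reaction energy of 1.1 kcal/mol in electronic energy between the separate, relaxed molecules of the two sides at B3LYP-D3(BJ)/def2-SVP in the gas phase. The new basis set gives a reaction energy of 1.2 kcal/mol in electronic energy between the separate, relaxed molecules of the two sides at B3LYP-D3(BJ)/def2-TZVP//B3LYP-D3(BJ)/def2-SVP in the gas phase. The next two levels give a reaction energy of -3.1 kcal/mol in electronic energy between the separate, relaxed molecules of the two sides at ωB97X-D/def2-TZVP//B3LYP-D3(BJ)/def2-SVP in the gas phase and a reaction energy of -4.5 kcal/mol in electronic energy between the separate, relaxed molecules of the two sides at ωB97M-V/def2-TZVP//B3LYP-D3(BJ)/def2-SVP in the gas phase. The remaining level comes to a reaction energy of -2.6 kcal/mol in electronic energy between the separate, relaxed molecules of the two sides at M06-2X/6-311+G(d,p)//B3LYP-D3(BJ)/def2-SVP in the gas phase.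

Back to the barrier, level by level, in the same order. For the basis set alone, set against B3LYP-D3(BJ)/def2-SVP, B3LYP-D3(BJ)/def2-TZVP//B3LYP-D3(BJ)/def2-SVP moves the barrier, counted from the reactant at its lowest located minimum, by 0.1 kcal/mol, which counts as about the same, both in electronic energy in the gas phase. Turning to the first of the other functionals, set against B3LYP-D3(BJ)/def2-SVP, ωB97X-D/def2-TZVP//B3LYP-D3(BJ)/def2-SVP raises the barrier, counted from the reactant at its lowest located minimum, by 1.3 kcal/mol, both in electronic energy in the gas phase. With the second, set against B3LYP-D3(BJ)/def2-SVP, ωB97M-V/def2-TZVP//B3LYP-D3(BJ)/def2-SVP moves the barrier, counted from the reactant at its lowest located minimum, by 0.5 kcal/mol, which counts as about the same, both in electronic energy in the gas phase. And for the remaining level, set against B3LYP-D3(BJ)/def2-SVP, M06-2X/6-311+G(d,p)//B3LYP-D3(BJ)/def2-SVP raises the barrier, counted from the reactant at its lowest located minimum, by 1.9 kcal/mol, both in electronic energy in the gas phase.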